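In `Cl[c:4]1[cH:3][cH:7][cH:5]o1`, the ring oxygen has C4 on one side and C5 on the other. C4 carries the chlorine and C5 carries a hydrogen. C3 is bonded to C4, C7 is bonded to C5, and C3 and C7 are bonded to each other. In `C=CC(=O)[CH:8]=[CH2:6]`, C8 carries the carbonyl and C6 is the methylene end of the same vinyl arm. The second vinyl arm stays untouched in all four products.

Two bonds form on every path, and the fork lies in which furan carbon meets which alkene carbon. In the ortho pairing, C4-C8 and C5-C6 form, as in `Cl[c:4]1o[cH:5][cH:7][cH:3]1.C=CC(=O)[CH:8]=[CH2:6]>>C=CC(=O)[C@H:8]1[C@:4]2(Cl)O[C@@H:5]([CH:7]=[CH:3]2)[CH2:6]1`. In the meta pairing, C4-C6 and C5-C8 form, as in `Cl[c:4]1o[cH:5][cH:7][cH:3]1.C=CC(=O)[CH:8]=[CH2:6]>>C=CC(=O)[C@@H:8]1[C@H:5]2O[C@:4](Cl)([CH:3]=[CH:7]2)[CH2:6]1`. The rest is shared: C3-C7 rises to a double bond, while C4-C3, C7-C5 and C6-C8 drop to single bonds. Each pairing comes as endo and as exo, and the reacting atoms form a ring of six atoms at each transition state. That gives four paths by name: exo ortho, endo meta, exo meta and endo ortho.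

The forecaster reasoned that C6 would be the more electrophilic end of the vinyl group. It thought that C5 would carry the larger share of the diene's reactive electron density. The forecaster expected that the ortho pairing would have the lower barrier in both orientations. It judged that endo would sit below exo within each pairing, through attractive contact between the acyl group and the furan pi system. The forecaster expected that the split between pairings would be larger than the split between orientations.

What follows is electronic energy at ωB97M-V/def2-TZVP on geometries from B3LYP-D3(BJ)/def2-SVP in the gas phase wherever nothing else is named, with each barrier counted from the separated molecules. The blind forecast that the barriers would rise in the order the endo ortho path, the exo ortho path, the endo meta path and the exo meta path does not hold: in rising order of the barrier in electronic energy above the separated molecules at ωB97M-V/def2-TZVP//B3LYP-D3(BJ)/def2-SVP in the gas phase: the endo ortho path, 14.8 kcal/mol, and the endo meta path, 15.5 kcal/mol, about the same; the exo meta path, 17.3 kcal/mol, and the exo ortho path, 17.8 kcal/mol, about the same.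

Now the two endo paths side by side: the barrier in electronic energy above the separated molecules at ωB97M-V/def2-TZVP//B3LYP-D3(BJ)/def2-SVP in the gas phase of the endo ortho path and that of the endo meta path lie 0.7 kcal/mol apart, which counts as about the same. The endo ortho path and the endo meta path lie too close to name a winner. Next come the exo paths, each set beside the endo ortho path. The barrier in electronic energy above the separated molecules at ωB97M-V/def2-TZVP//B3LYP-D3(BJ)/def2-SVP in the gas phase of the exo ortho path lies 3.0 kcal/mol above that of the endo ortho path. The barrier in electronic energy above the separated molecules at ωB97M-V/def2-TZVP//B3LYP-D3(BJ)/def2-SVP in the gas phase of the exo meta path lies 2.5 kcal/mol above that of the endo ortho path.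

On to the transition states themselves. By bond order is meant the Wiberg bond order in the IAO basis, at B3LYP-D3(BJ)/def2-SVP. Take the exo ortho path: C4-C8 has made 26% of its change in bond order at the transition state of the exo ortho path, and C5-C6 has made 57% of its change in bond order. Within that pair, at the transition state of the exo ortho path, C4-C8 is less advanced than C5-C6. The endo meta path gives C4 and C5 the opposite partners: C4-C6 has made 56% of its change in bond order at the transition state of the endo meta path, and C5-C8 has made 27% of its change in bond order. Comparing the two, at the transition state of the endo meta path, C5-C8 is less advanced than C4-C6. The exo meta path has the same pairing: C4-C6 has made 54% of its change in bond order at the transition state of the exo meta path, and C5-C8 has made 31% of its change in bond order. Here, at the transition state of the exo meta path, C4-C6 is further along than C5-C8. Back on the ortho pairing, the endo path shows this: C4-C8 has made 21% of its change in bond order at the transition state of the endo ortho path, and C5-C6 has made 59% of its change in bond order. For this pair, at the transition state of the endo ortho path, C5-C6 is further along than C4-C8.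

As for where each saddle point sits along its path, the transition state is central in all four paths. Across the four saddle points, in rising order of the synchronicity at the transition state: the endo ortho path, 0.53; the exo ortho path, 0.62, and the endo meta path, 0.65, about the same; the exo meta path, 0.73.

Turning to the products, in rising order of the reaction energy in electronic energy between the separate, relaxed molecules of the two sides at ωB97M-V/def2-TZVP//B3LYP-D3(BJ)/def2-SVP in the gas phase: the endo ortho path, -18.0 kcal/mol, and the endo meta path, -17.7 kcal/mol, and the exo meta path, -17.6 kcal/mol, and the exo ortho path, -17.1 kcal/mol, about the same.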